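`O=C[C@@H:2]1[O:4][CH2:1]1`

I list the bonds before anything else. C1-H2 forms. C2-H2 breaks. C2-C1 breaks. That is the whole list of bonds made and lost between `O=C[C@@H:2]1[O:4][CH2:1]1` and `[O-]C=[C:2]=[O+:4][CH3:1]`.

Now I read the reactant as drawn. C1, C2 and O4 make a three-membered ring. C2 carries H2 and the aldehyde group. C1 is a methylene carbon. In the product that ring is gone, O4 sits between C1 and C2, and C1 has become a methyl carbon holding the former H2.

I note where the reacting atoms sit. C1, C2 and H2 form a ring of three atoms at the saddle point. I have three questions. How long are the three changing bonds there? How far has each changed? Which side does the saddle point look like?

The energies at ωB97X-D3/def2-TZVP are electronic energies with zero-point energy in the gas phase, each side as the set optimised it: the energies and the saddle point come from the data set of Grambow, Pattanaik and Green, which checked that the motion of the imaginary mode fits the bonds that change and reports no path followed down from the saddle point. Ours, at B3LYP-D3(BJ)/def2-SVP on the set's geometries, are the bond orders (Wiberg, IAO basis), the IAO charges and any energy named at that level.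

I take the geometry. The optimised saddle point has lengths of 1.16 Å for C1-H2 and 1.59 Å for C2-H2 and 1.84 Å for C2-C1 at the transition state. For scale I set the ring bond beside its own value, C2-C1 measuring 1.47 Å in the reactant. I do likewise for the hydrogen, with C2-H2 measuring 1.09 Å and C1-H2 measuring 1.09 Å in the product.

Next, the shares of change. On the hydrogen's two bonds: C1-H2 has made 74% of its change in bond order at the transition state, and C2-H2 has made 81% of its change in bond order. On the ring bond: C2-C1 has made 66% of its change in bond order. What does O4 do meanwhile? The calculation finds a C2-O4 bond order of 1.04.

Now the third question. This is a late transition state.

Does H2 carry charge as it sits between the two carbons? I find a charge of 0.15 e on H2 in the reactant and a charge of 0.20 e on H2 at the transition state.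

Only the energies remain. How high is the climb? It comes out as a barrier above the reactant that comes to 76.1 kcal/mol. How do the two sides compare? The computed balance is a reaction energy of 45.5 kcal/mol. For the way back there is a 30.5 kcal/mol reverse barrier above the product.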